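`C[c:9]1[n:7][cH:11][cH:5][n:10][n:2]1.CS(=O)(=O)/[CH:1]=[CH:4]/C>>CS(=O)(=O)[C@@H:1]1[C@@:9]2(C)[N:7]=[CH:11][C@H:5]([N:10]=[N:2]2)[C@H:4]1C`

`C[c:9]1[n:7][cH:11][cH:5][n:10][n:2]1.C/[CH:4]=[CH:1]/C=O>>C[C@@:9]12[N:7]=[CH:11][C@@H:5]([N:10]=[N:2]1)[C@H:4](C)[C@H:1]2C=O`

Taken from left to right as drawn, each of the two reactions is a Diels-Alder reaction of an azine with an alkene or allene.

One change between the two: the methylsulfonyl member carries a methylsulfonyl group on C1 where the formyl member carries a formyl group. Left-hand side, both members: the same methyl triazine, a six-membered ring of C9, N7, C11, C5, N10 and N2 with the methyl on C9, plus an alkene with the double bond C1-C4, a methyl on C4 and the changed group on C1. Right-hand side, both members: a bicyclic product with C9 and C5 as bridgeheads, joined by three two-atom bridges: N7 and C11, N2 and N10, C1 and C4. New bonds, the same in both: C9-C1 and C5-C4. Nothing is drawn as broken. C1-C4 drops to a single bond. In the triazine ring, C9-N2, N10-C5, C9-N7 and C11-C5 each drop to a single bond, while N2-N10 and N7-C11 each rise to a double bond. Note for later: the changed group sits directly on C1 on both sides. C1 is one of the atoms whose bonds change: on the left it is an end of the double bond, on the right it is bonded to C9 and C4 in a bridge.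

Which member has the lower, that is the more negative, reaction energy is said only for differences above 1.0 kcal/mol; the reaction energies compared come from the single level B3LYP-D3(BJ)/def2-SVP, for the gas phase; for both members the reaction energy is taken between the separate, relaxed molecules of the two sides, right-hand side less left-hand side; the structures of reactants and products were optimised once, at B3LYP-D3(BJ)/def2-SVP, and their harmonic frequencies come from that level too; in the zero-point-corrected energy each molecule's electronic energy is raised by the zero-point energy of its harmonic vibrations.

In electronic energy the reaction energy of the methylsulfonyl member is -16.8 kcal/mol and that of the formyl member -8.1 kcal/mol: a difference of 8.7 kcal/mol, and the methylsulfonyl member lies lower.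

For the reaction energy in the zero-point-corrected energy the calculation returns -12.4 kcal/mol for the methylsulfonyl member and -4.0 kcal/mol for the formyl member; the methylsulfonyl member's reaction energy is the lower of the two, by 8.4 kcal/mol.

The formyl member's reaction energy less the methylsulfonyl member's equals the energy of an exchange on paper, in which the formyl member's reaction runs forwards and the methylsulfonyl member's backwards.

On going from electronic energy to the zero-point-corrected energy the reaction energy of the methylsulfonyl member shifts by +4.4 kcal/mol, the one of the formyl member by +4.1 kcal/mol; the difference was +8.7 kcal/mol and becomes +8.4 kcal/mol: a change of 0.3 kcal/mol.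

For 319 counted pairs from 277 reactions of the class, the median shift of a reaction energy is 4.3 kcal/mol in size, the median change of a difference 0.3 kcal/mol; eight in ten differences change by 0.6 kcal/mol or less; a lower member can be named in electronic energy in 233 pairs: in the zero-point-corrected energy the same member is lower in 214, the other in none, and the call is too close in 19; this pair was itself counted for the class.

In the case of one more pair from this class, take the difference as it stands in electronic energy and use that value in the zero-point-corrected energy: eight pairs out of ten stay within 0.6 kcal/mol; in 214 of the 233 ranked pairs the lower member stays the same; one reaction energy alone shifts by 4.3 kcal/mol in the median, at least double the 0.3 kcal/mol of a difference; the 0.6 kcal/mol reflects how the differences scatter, not how accurate the harmonic treatment is.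

For this pair the rule is off by 0.3 kcal/mol, a miss within the 0.6 kcal/mol that covers eight pairs in ten; the ranking is the same both times: the methylsulfonyl member lies lower in electronic energy and in the zero-point-corrected energy.

How often such an estimate holds was counted on some computed cases of the class; for further cases it may hold less often.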